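`C/[CH:7]=[CH:3]\CO.Fc1c(F)c(F)c([C:1](=[O:4])[O:6][OH:9])c(F)c1F>>C[C@@H:7]1[C@H:3](CO)[O:9]1.Fc1c(F)c(F)c([C:1]([OH:4])=[O:6])c(F)c1F`

`C/[CH:7]=[CH:3]\CO.Clc1ccc([C:1](=[O:4])[O:6][OH:9])cc1>>C[C@H:7]1[C@@H:3](CO)[O:9]1.Clc1ccc([C:1]([OH:4])=[O:6])cc1`

Each of the two reactions drawn here, read from left to right, is an epoxidation of an alkene by a peracid (the Prilezhaev reaction).

Same in both: the alkene and the reacting end of the peracid. The alkene is a four-carbon chain with a cis double bond C7-C3, a methyl group on C7 and a hydroxymethyl group on C3. In the peracid, the carbonyl carbon C1 is double-bonded to O4 and single-bonded to O6; O6 is bonded to O9, and O9 carries H9.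

The bond changes are the same for the pentafluorophenyl member and the 4-chlorophenyl member. C7-O9 and C3-O9 form, which ties O9 to both alkene carbons, and H9-O4 forms. O9-H9 and O9-O6 break. C7-C3 drops to a single bond, O6-C1 rises to a double bond, and C1-O4 drops to a single bond.

The one changed group is the aryl ring on C1. The pentafluorophenyl member has fluorine on all five free ring positions. The 4-chlorophenyl member has one chlorine, on the ring position opposite C1, and four ring hydrogens. C1 gains and loses no neighbour, and it stands next to O4 and O6. The ring is attached directly to C1, and the halogens sit further off.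

Each reaction gives an epoxide, a three-membered ring of C7, C3 and O9 that keeps the methyl group on C7 and the hydroxymethyl group on C3. The epoxides of the two members are drawn as mirror images, but each reaction gives both enantiomers equally. The other product is the aryl carboxylic acid, with O6 as its carbonyl oxygen and the former H9 on O4.

Both levels are asked on one set of geometries, optimised at B3LYP-D3(BJ)/def2-SVP; the numbers compared are electronic energies in the gas phase; a gap is called only where it is larger than 1.0 kcal/mol; either member's barrier starts from the separated molecules.

At B3LYP-D3(BJ)/def2-SVP one finds a barrier of 3.4 kcal/mol for the pentafluorophenyl member and of 5.2 kcal/mol for the 4-chlorophenyl member, a gap of 1.8 kcal/mol with the pentafluorophenyl member as the lower.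

The barriers at B3LYP-D3(BJ)/def2-TZVP are 5.3 kcal/mol for the pentafluorophenyl member and 7.7 kcal/mol for the 4-chlorophenyl member, a gap of 2.4 kcal/mol with the pentafluorophenyl member as the lower.

From B3LYP-D3(BJ)/def2-SVP to B3LYP-D3(BJ)/def2-TZVP the pentafluorophenyl member's barrier moves by +1.9 kcal/mol and the 4-chlorophenyl member's by +2.5 kcal/mol; with its sign, as the 4-chlorophenyl member's barrier less the pentafluorophenyl member's, the gap reads +1.8 kcal/mol and then +2.4 kcal/mol: a move of 0.6 kcal/mol.

Across 551 counted pairs of 404 reactions in this class, a single barrier moves by a median of 1.8 kcal/mol, the gap of a pair by a median of 0.5 kcal/mol, signs left aside; eight of ten gaps keep within 1.0 kcal/mol; of the 390 pairs whose gap is called at B3LYP-D3(BJ)/def2-SVP, the order is kept at B3LYP-D3(BJ)/def2-TZVP by 355, turned round by none and too close to call for 35; this pair is one of those counted.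

For a further pair of this class, the gap at B3LYP-D3(BJ)/def2-SVP carries over to B3LYP-D3(BJ)/def2-TZVP as it is, within 1.0 kcal/mol in eight cases of ten; against a gap's 0.5 kcal/mol, a barrier's own median move is 1.8 kcal/mol: twice as much or more; the 1.0 kcal/mol comes from the spread of the gaps' moves and holds nothing of the error of either level.

Here the gap moves by 0.6 kcal/mol and so lies within the 1.0 kcal/mol that eight of ten keep; the order of the two holds, with the pentafluorophenyl member the lower at B3LYP-D3(BJ)/def2-SVP as at B3LYP-D3(BJ)/def2-TZVP.

How often such an estimate holds was counted on some computed cases of the class; for further cases it may hold less often.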